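`[N-:5]=[N+:1]=[O:3].CC(C)(C)[CH:8]=[CH2:4]`

We have two small molecules on the board. In the alkene, C8 carries a tert-butyl group and one hydrogen, and its neighbour C4 is a methylene end. In the other partner, N1 stands in the middle of a chain of three atoms, with N5 at one end and O3 at the other; N1 bears a formal positive charge and N5 a formal negative one. Written out, the step is `[N-:5]=[N+:1]=[O:3].CC(C)(C)[CH:8]=[CH2:4]>>CC(C)(C)[C@H:8]1[N:5]=[N:1][O:3][CH2:4]1`.

As drawn, from left to right, this step is a 1,3-dipolar cycloaddition of nitrous oxide to an alkene.

Two bonds form, O3-C4 and N5-C8. C4-C8 drops to a single bond, and so does O3-N1. The product holds a five-membered ring of C8, N5, N1, O3 and C4, with the tert-butyl group on C8. At the saddle point the reacting atoms form a ring of five atoms.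

We optimise the saddle point and the minima on both sides at B3LYP-D3(BJ)/def2-SVP. The other three levels are single points on those structures. How high is the barrier at the geometry's own level? What does each of the other levels do to that number?

What follows is electronic energy at B3LYP-D3(BJ)/def2-SVP in the gas phase, with each barrier counted from the separated molecules, wherever nothing else is named.

We take the shifts before the barriers. Changing the basis set alone comes first: with B3LYP-D3(BJ)/def2-SVP as the reference, B3LYP-D3(BJ)/def2-TZVP//B3LYP-D3(BJ)/def2-SVP gives a barrier, counted from the separated molecules, that is 3.3 kcal/mol higher, in electronic energy in the gas phase. Next we keep that basis set and change the functional: with B3LYP-D3(BJ)/def2-SVP as the reference, PBE0-D3(BJ)/def2-TZVP//B3LYP-D3(BJ)/def2-SVP gives a barrier, counted from the separated molecules, that is 3.1 kcal/mol higher, in electronic energy in the gas phase. Then comes the level that differs in both functional and basis set: with B3LYP-D3(BJ)/def2-SVP as the reference, M06-2X/6-31G(d)//B3LYP-D3(BJ)/def2-SVP gives a barrier, counted from the separated molecules, that is 2.5 kcal/mol higher, in electronic energy in the gas phase.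

Now the barriers themselves, in the same order. At the head of the column on our board we write a barrier that comes to 23.6 kcal/mol above the separated molecules, in electronic energy at B3LYP-D3(BJ)/def2-SVP in the gas phase. Beneath it goes a barrier that comes to 26.9 kcal/mol above the separated molecules, in electronic energy at B3LYP-D3(BJ)/def2-TZVP//B3LYP-D3(BJ)/def2-SVP in the gas phase. The next line carries a barrier that comes to 26.7 kcal/mol above the separated molecules, in electronic energy at PBE0-D3(BJ)/def2-TZVP//B3LYP-D3(BJ)/def2-SVP in the gas phase. The column closes with a barrier that comes to 26.1 kcal/mol above the separated molecules, in electronic energy at M06-2X/6-31G(d)//B3LYP-D3(BJ)/def2-SVP in the gas phase.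

What about the two ends of the step, the separated alkene and nitrous oxide on one side and the ring on the other? We start a second column with a -9.3 kcal/mol reaction energy between the separate, relaxed molecules of the two sides, in electronic energy at B3LYP-D3(BJ)/def2-SVP in the gas phase. Its next line holds a -5.3 kcal/mol reaction energy between the separate, relaxed molecules of the two sides, in electronic energy at B3LYP-D3(BJ)/def2-TZVP//B3LYP-D3(BJ)/def2-SVP in the gas phase. Under that we write a -12.3 kcal/mol reaction energy between the separate, relaxed molecules of the two sides, in electronic energy at PBE0-D3(BJ)/def2-TZVP//B3LYP-D3(BJ)/def2-SVP in the gas phase. The last entry on the board is a -19.5 kcal/mol reaction energy between the separate, relaxed molecules of the two sides, in electronic energy at M06-2X/6-31G(d)//B3LYP-D3(BJ)/def2-SVP in the gas phase.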